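Which bonds are new and which are gone in the step `CC[C:6]#[N+:1][O-:7].COC(=O)[C:9]#[C:8]C(F)(F)F>>CC[c:6]1[n:1][o:7][c:8](C(F)(F)F)[c:9]1C(=O)OC`, and what stands at its reacting atoms?

The molecule `CC[C:6]#[N+:1][O-:7]` carries an ethyl group on C6, attached through its methylene end. C6 is triply bonded to N1, which bears a formal positive charge, and N1 holds O7, which bears a formal negative charge. The other molecule, `COC(=O)[C:9]#[C:8]C(F)(F)F`, has a triple bond between C9 and C8, with a methyl ester group on C9, attached through its carbonyl carbon, and a trifluoromethyl group on C8.

As drawn, from left to right, this step is a 1,3-dipolar cycloaddition of a nitrile oxide to an alkyne.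

The product `CC[c:6]1[n:1][o:7][c:8](C(F)(F)F)[c:9]1C(=O)OC` is a single neutral molecule that holds a five-membered ring of C6, N1, O7, C8 and C9. Two bonds form. C6-C9 joins the carbon that bears the ethyl group to the carbon that bears the ester group, and O7-C8 joins the oxygen to the carbon that bears the trifluoromethyl group. The two carbons of the alkyne carry different groups, and the drawing shows one orientation of the partners. No bond breaks as drawn. The formal charges on N1 and O7 are absent from the product. C6-N1, a triple bond in the nitrile oxide, is written in the ring as a double bond, and C9-C8, a triple bond in the alkyne, is written there as a double bond too. N1 has C6 and O7 as its two neighbours and carries no substituent.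

The geometries come from B3LYP-D3(BJ)/def2-SVP and stay the same at both levels; a reaction energy is the difference between the separate, relaxed molecules of the two sides; the energies are electronic, in the gas phase. This step's reaction energy is -88.1 kcal/mol at B3LYP-D3(BJ)/def2-SVP and -80.5 kcal/mol at B3LYP-D3(BJ)/def2-TZVP: the reaction energy shifts by +7.6 kcal/mol. Over 231 counted steps of this class, the shift has a median of +6.5 kcal/mol, eight of ten from +5.4 kcal/mol to +7.7 kcal/mol; among those counted, this step lies inside that span. Given a further step of the class, add 6.5 kcal/mol to its reaction energy at B3LYP-D3(BJ)/def2-SVP to estimate the one at B3LYP-D3(BJ)/def2-TZVP, usually to within 1.2 kcal/mol, that span's farthest reach from its median; the margin tells how well the one level can stand in for the other in this class, not how accurate either is. Applied to this step, the rule turns -88.1 kcal/mol into -81.6 kcal/mol (plus 6.5 kcal/mol); the value computed at B3LYP-D3(BJ)/def2-TZVP is -80.5 kcal/mol, 1.1 kcal/mol away, inside the margin.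

How often such an estimate holds was counted on some computed cases of the class; for further cases it may hold less often.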